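The reactant `[CH3:3][n:7]1[cH:5][cH:9][n:1][cH:8]1` is a five-membered ring of three carbons and two nitrogens. N7 bears the methyl carbon C3 and is flanked by the ring carbons C5 and C8. C8 lies between the two nitrogens, and C9 links C5 to N1. Each ring carbon carries one hydrogen. In the product `[CH3:3][C@H:5]1[CH:9]=[N:1][CH:8]=[N:7]1` the methyl group stands on C5, which keeps its hydrogen and thus has four single bonds, while N7 has no substituent outside the ring. The labelled reaction is `[n:1]1[cH:9][cH:5][n:7]([CH3:3])[cH:8]1>>[N:1]1=[CH:9][C@H:5]([CH3:3])[N:7]=[CH:8]1`. C3-N7 breaks and C3-C5 forms, so the methyl group moves from a ring atom to its direct neighbour, and nothing is added or expelled. In the drawing of the product the double bonds lie between N7 and C8 and between C9 and N1.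

What would one expect from these structures alone? The forecaster reasoned that the reactant has a delocalised ring and the product has localised imine units. It reasoned that giving this up should be costly, so the transition state should look like the product, with C3 already displaced toward C5. The forecaster argued that a methyl group has no lone pair and no pi system to help it across. The bridged arrangement would therefore have poor overlap with both ends, and the barrier was expected to be very costly. On the sequence, the forecaster thought that C3-N7 should stretch before bonding to C5 develops, because the methyl group would have to leave its place on nitrogen before C5 could receive it. The forecaster pictured one continuous migration that would have a single transition state and no intermediate.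

Following the path calls for two conventions. For the heights, energies are given in electronic energy at B3LYP-D3(BJ)/def2-SVP in the gas phase, unless something else is named, and a barrier is counted from the minimum at the reactant end of the path. For the bonds, by bond order is meant the Wiberg bond order in the IAO basis, by charge the IAO charge.

The place to start is the triangle of C3, N7 and C5 near the reactant end of the stretch, and the thing to look at is where the methyl carbon stands relative to its two partners. In the calculation, 5% into the stretch of the path in which the bonds change, the electronic energy at B3LYP-D3(BJ)/def2-SVP in the gas phase stands at 37.9 kcal/mol above the minimum at the reactant end of the path; C3-C5 is 2.18 Å long (bond order 0.04), C3-N7 is 1.56 Å long (0.92).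

The next thing to look at is the same triangle at the top of the profile, with the two distances from C3 set side by side. There, 51% into that stretch the energy stands at 69.4 kcal/mol; C3-C5 is 1.98 Å long (bond order 0.44), C3-N7 is 1.92 Å long (0.46). This point is the saddle point itself: the transition state comes at 51% of the stretch of the path in which the bonds change. On the location of the saddle point, the blind forecast that the transition state would be late does not hold: judged by how far the bond changes have come, the transition state is central.

How do the two bonds share the stretch? The computed bond orders show that C3-N7 is half changed at 49% of the stretch of the path in which the bonds change, and C3-C5 is half changed at 55% of that stretch. As for the sequence, the blind forecast that C3-N7 would change before C3-C5 along the path has the numbers leaning in its favour: they put C3-N7 ahead, though not by enough on every measure for a firm call. The forecast that the path would run in one stage holds: the path runs in one stage.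

How high is the climb? The path's own profile yields a 69.4 kcal/mol barrier in electronic energy above the minimum at the reactant end of the path at B3LYP-D3(BJ)/def2-SVP in the gas phase. A single-point energy on the same geometries gives a 65.8 kcal/mol barrier in electronic energy above the minimum at the reactant end of the path at ωB97M-V/def2-TZVP//B3LYP-D3(BJ)/def2-SVP in the gas phase. With regard to the height, the blind forecast of 68.0 kcal/mol for the barrier in electronic energy above the minimum at the reactant end of the path at B3LYP-D3(BJ)/def2-SVP in the gas phase lies 1.4 kcal/mol under the calculated value and counts as a hit.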